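In `CC(C)(c1ccc(F)cc1)[C:8]#[CH:3].C[S:2][OH:9]>>CC(C)(c1ccc(F)cc1)[C:8](=[CH2:3])[S@@:2](C)=[O:9]`, C3-H9 and C8-S2 have to form and O9-H9 has to break. As drawn, from left to right, this step is a syn addition of a sulfenic acid to an alkyne over five centres, giving the vinyl sulfoxide. Partner A is `[CH:3]#[C:8]C(C)(C)c1ccc(F)cc1`, which bears C3 and C8, and partner B is `C[S:2][OH:9]`, which bears H9, S2 and O9.

Begin with what the structures show. C3 is the terminal alkyne carbon and already carries one hydrogen. C8 is the inner alkyne carbon, bonded to a quaternary carbon that holds two methyl groups and a para-fluorophenyl ring. S2 carries a methyl group and O9, and O9 carries H9. In the drawn product, O9 is still on S2, C3 has become a methylene end, and C8 holds S2. H9 therefore has to pass from O9 to C3, and S2 has to attach to C8. Does all of this happen along one path, or does an intermediate divide it? What do the bonds look like at the saddle point, and how far has each one come? Which partner gives up electrons, what does it cost to bend each partner into shape, and how high is the climb?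

In the calculation, the path has a single stage, and the optimised structure at its top has C3-H9 at 1.46 Å and C8-S2 at 2.37 Å and O9-H9 at 1.15 Å at the transition state. The reference points for these distances are an O9-H9 distance of 0.98 Å at the reactant end of the path, a C3-H9 distance of 1.09 Å at the product end of the path and a C8-S2 distance of 1.86 Å.

To turn these distances into progress, a measure of bonding is needed, and here bond orders are Wiberg bond orders in the IAO basis and charges are IAO charges, at B3LYP-D3(BJ)/def2-SVP. How far has each bond come? C3-H9 has covered 37% of the way to its product bond order at the transition state, C8-S2 has covered 46% of the way to its product bond order, and O9-H9 has covered 38% of the way to its product bond order. For H9 in transit, along the path O9-H9 and C3-H9 change together, and at the transition state, O9-H9 and C3-H9 are about equally far along. The three forming and breaking bonds have made 41% of their change in bond order on average at the transition state, and this is a central transition state.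

Which partner gives electrons? Partner B has given up 0.16 e of charge at the transition state, and partner A has taken up 0.16 e of charge at the transition state. The sulfur centre of partner B appears as S2 with a charge of 0.32 e at the reactant end of the path and as S2 with a charge of 0.61 e at the transition state. Among the frontier orbitals, the gap from the HOMO of partner B to the LUMO of partner A at B3LYP-D3(BJ)/def2-SVP, 5.5 eV, is smaller than the gap from the HOMO of partner A to the LUMO of partner B at B3LYP-D3(BJ)/def2-SVP, 6.6 eV.

How high is the barrier? For the energies, unless the sentence names something else, read every energy as electronic energy at ωB97M-V/def2-TZVP on geometries from B3LYP-D3(BJ)/def2-SVP in the gas phase and every barrier as measured from the separated molecules. The calculation arrives at a barrier that comes to 10.0 kcal/mol in electronic energy above the separated molecules at ωB97M-V/def2-TZVP//B3LYP-D3(BJ)/def2-SVP in the gas phase.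

What does the bending of each partner cost? The electronic distortion energy of partner B at B3LYP-D3(BJ)/def2-SVP in the gas phase, 17.7 kcal/mol, is smaller than that of partner A, 21.4 kcal/mol. For the balance at the saddle point, the 21.4 kcal/mol of electronic energy to distort partner A, the 17.7 kcal/mol of electronic energy to distort partner B and the electronic interaction energy of -35.3 kcal/mol between them add up to the barrier of 3.8 kcal/mol in electronic energy above the separated molecules at B3LYP-D3(BJ)/def2-SVP in the gas phase.

Where does the step end? The calculation closes it with a -30.4 kcal/mol reaction energy in electronic energy between the separate, relaxed molecules of the two sides at ωB97M-V/def2-TZVP//B3LYP-D3(BJ)/def2-SVP in the gas phase.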